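`COc1cccc(/[CH:5]=[N+:8](/C)[O-:2])c1.C[C:4]#[C:7]Br`

Note to self, start with the ring: C5, N8, O2, C4 and C7 are the five reacting atoms, and these are the atoms to keep an eye on all the way through this step. The reaction as drawn: `COc1cccc(/[CH:5]=[N+:8](/C)[O-:2])c1.C[C:4]#[C:7]Br>>COc1cccc([C@@H:5]2[N:8](C)[O:2][C:4](C)=[C:7]2Br)c1`. The step drawn here, read from left to right, is a 1,3-dipolar cycloaddition of a nitrone to an alkyne.

Read the left side atom by atom. C5 is the nitrone carbon: it bears one hydrogen and the aryl ring with its methoxy group, and it is double-bonded to N8. N8 carries a methyl group and the formal plus charge. O2 is bonded to N8 and carries the formal minus charge. In the other partner, `C[C:4]#[C:7]Br`, C4 bears a methyl group, C7 bears the bromine, and a triple bond joins C4 and C7.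

Now the right side. The drawn product `COc1cccc([C@H:5]2[C:7](Br)=[C:4](C)[O:2][N:8]2C)c1` holds a five-membered ring. Two bonds form: C5-C7 joins the nitrone carbon to the bromine-bearing alkyne carbon, and O2-C4 joins the oxygen to the methyl-bearing alkyne carbon. C5-N8 drops to a single bond, and C7-C4 ends as a double bond. C5 keeps its hydrogen and its aryl ring and is a stereocentre on the right side. The methyl group stays on N8, the bromine stays on C7.

Conventions for these notes: energies are given in electronic energy at B3LYP-D3(BJ)/def2-SVP in the gas phase and a barrier is counted from the complex of the two partners, unless something else is named. Also, charges are IAO charges and bond orders are Wiberg bond orders in the IAO basis.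

Where on the path does the transition state lie? The transition state comes at 40% of the stretch of the path in which the bonds change. The two bonds to read there are C5-C7 and O2-C4. 40% of the way along the stretch of the path in which the bonds change, the electronic energy at B3LYP-D3(BJ)/def2-SVP in the gas phase lies 18.9 kcal/mol above the complex of the two partners; C5-C7 measures 2.22 Å (bond order 0.31), O2-C4 measures 2.12 Å (0.30).

How high is the barrier for closing this ring? The calculation finds a barrier that comes to 18.9 kcal/mol in electronic energy above the complex of the two partners at B3LYP-D3(BJ)/def2-SVP in the gas phase. Right beside it stands a barrier that comes to 21.0 kcal/mol in electronic energy above the complex of the two partners at ωB97M-V/def2-TZVP//B3LYP-D3(BJ)/def2-SVP in the gas phase.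

How far have the two forming bonds come at the transition state? The two forming bonds have made 30% of their change in bond order at the transition state, on average: by that measure (under 40% early, over 60% late) it is early; where it lies on the way, in per cent of the stretch, is another measure. Along the path the bonds change in one stage.

Then C5-C7 and O2-C4 again, beyond the saddle point. 97% of the way along the stretch of the path in which the bonds change, the electronic energy at B3LYP-D3(BJ)/def2-SVP in the gas phase lies 24.5 kcal/mol below the complex of the two partners; C5-C7 measures 1.58 Å (bond order 0.93), O2-C4 measures 1.47 Å (0.95). Mind that the point at 97% of that stretch is not the path's end: its energy stands 14.8 kcal/mol above the minimum at the product end of the path. The step comes with a -39.3 kcal/mol reaction energy in electronic energy between the minima at the two ends of the path at B3LYP-D3(BJ)/def2-SVP in the gas phase.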